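Look at the drawn starting material `C[Si:3](C)(C)[N:6]1CC[C:7]1=[O:2]`: a trimethylsilyl group sits on the ring nitrogen N6, and N6 is bonded to the carbonyl carbon C7, which bears O2. Both starting materials are four-membered rings. In the step `C[Si:3](C)(C)[N:6]1CC[C:7]1=[O:2]>>C[Si:3](C)(C)[O:2][C:7]1=[N:6]CC1`, the silicon atom Si3 moves from N6 to O2: Si3-O2 forms, Si3-N6 breaks, C7-O2 drops from a double to a single bond, and the product `C[Si:3](C)(C)[O:2][C:7]1=[N:6]CC1` carries a carbon-nitrogen double bond in the ring. The second member, `COC(=O)[C@H]1C[N:6]([Si:3](C)(C)C)[C:7]1=[O:2]`, differs in one place: a methoxycarbonyl group stands on the ring carbon bonded to C7, where the other member has hydrogen. That carbon takes no part in the bond changes; it stands right beside C7.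

From these structures the forecaster reasoned that the ester group would drain density from the amide system. The forecaster argued that N6 would then be a poorer donor toward silicon and that Si3-N6 would be loosened. The forecaster expected O2 to be slightly less nucleophilic as well, and it reasoned that the breaking bond should be the more sensitive of the two. The forecaster pictured the ester carbonyl oxygen donating weakly to silicon in the bridged geometry. The forecaster concluded that the methoxycarbonyl member would have the lower barrier, and it judged how wide the gap would be.

The level is ωB97M-V/def2-TZVP//B3LYP-D3(BJ)/def2-SVP in the gas phase and the energies are given in electronic energy, unless something else is named; a barrier is counted from the reactant at its lowest located minimum. Now the direction of the effect. The blind forecast that the methoxycarbonyl member would have the lower barrier does not hold: the barrier in electronic energy above the reactant at its lowest located minimum at ωB97M-V/def2-TZVP//B3LYP-D3(BJ)/def2-SVP in the gas phase for the hydrogen member, 34.9 kcal/mol, is lower than that for the methoxycarbonyl member, 36.5 kcal/mol. The barrier in electronic energy above the reactant at its lowest located minimum at ωB97M-V/def2-TZVP//B3LYP-D3(BJ)/def2-SVP in the gas phase of the methoxycarbonyl member lies 1.6 kcal/mol above that of the hydrogen member. As to the size of the gap, the blind forecast of 2.0 kcal/mol for the gap by which the methoxycarbonyl member would lie below the other, both barriers taken in electronic energy above the reactant at its lowest located minimum at ωB97M-V/def2-TZVP//B3LYP-D3(BJ)/def2-SVP in the gas phase, came out 3.6 kcal/mol too large.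

Next come the two transition states. The bonds to ask about are the two on silicon, Si3-O2 and Si3-N6. Bond orders are Wiberg bond orders in the IAO basis, at B3LYP-D3(BJ)/def2-SVP. At the transition state of the hydrogen member, Si3-O2 and Si3-N6 are about equally far along. Put the same question to the ester-bearing molecule, and at the transition state of the methoxycarbonyl member, Si3-O2 and Si3-N6 are about equally far along. Placed along the whole step, the transition state is central in both members. Set the two members next to each other, bond by bond, and the two members are about the same in the mean share of their change in bond order that the two forming and breaking bonds have made, the share of its change in bond order that Si3-O2 has made, the share of its change in bond order that Si3-N6 has made and the synchronicity, all at the transition state.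

For the end of the step, with silicon on O2, the reaction energy in electronic energy between the separate, relaxed molecules of the two sides at ωB97M-V/def2-TZVP//B3LYP-D3(BJ)/def2-SVP in the gas phase for the hydrogen member, 8.2 kcal/mol, and that for the methoxycarbonyl member, 9.0 kcal/mol, are about the same. Last come the barriers from the calculation that supplied the geometries: the barrier in electronic energy above the reactant at its lowest located minimum at B3LYP-D3(BJ)/def2-SVP in the gas phase for the hydrogen member, 38.8 kcal/mol, is lower than that for the methoxycarbonyl member, 40.1 kcal/mol.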